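`N#CC[N:6]=[N+:2]=[N-:7].CC/[CH:9]=[CH:5]/C=O>>CC[C@@H:9]1[N:6](CC#N)[N:2]=[N:7][C@H:5]1C=O`

`C[N:6]=[N+:2]=[N-:7].CC/[CH:9]=[CH:5]/C=O>>CC[C@H:9]1[N:6](C)[N:2]=[N:7][C@@H:5]1C=O`

The two reactions shown share their class: either one, taken from left to right as drawn, is a 1,3-dipolar cycloaddition of an azide to an alkene.

A single group separates the two reactions: the substituent on N6 of the azide is cyanomethyl in the cyanomethyl member and methyl in the methyl member. The left-hand side of each reaction holds two separate molecules. One is the azide, a chain of N6, N2 and N7 with the substituent on its end atom N6, a formal positive charge on N2 and a formal negative charge on N7. The other is an alkene whose double bond C9-C5 carries an ethyl group on C9 and a formyl group on C5. The right-hand side holds one molecule with no formal charges, built around a five-membered ring of C9, N6, N2, N7 and C5. Two bonds are new in both reactions: N6-C9 and N7-C5. N6-N2 drops to a single bond, and C9-C5 drops to a single bond. The varied group is bonded to N6 on both sides, so it stands directly on an atom whose bonds change: at the end of the azide chain on the left, on a ring nitrogen on the right. In the cyanomethyl member a methylene carbon links N6 to the cyano group, which stands one carbon away from N6; in the methyl member that carbon bears three hydrogens in place of the cyano group.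

Structures are not part of the comparison: reactants and products are those optimised at B3LYP-D3(BJ)/def2-SVP for both levels; a reaction energy is, for both members, the difference between the separate, relaxed molecules of the two sides, left-hand side subtracted from right-hand side; the reaction energies compared are electronic ones, for the gas phase; lower means further towards the negative; at 1.0 kcal/mol or less apart, two reaction energies are too close to call.

At B3LYP-D3(BJ)/def2-SVP the reaction energy of the cyanomethyl member is -26.7 kcal/mol and that of the methyl member -24.9 kcal/mol; the cyanomethyl member's reaction energy is the lower of the two, by 1.8 kcal/mol.

Taken at ωB97M-V/def2-TZVP, the reaction energy is -29.6 kcal/mol in the cyanomethyl member's case and -28.3 kcal/mol in the methyl member's; the cyanomethyl member's reaction energy is the lower of the two, by 1.3 kcal/mol.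

Run the methyl member's reaction forwards and the cyanomethyl member's backwards, on paper: the energy of that exchange is the methyl member's reaction energy less the cyanomethyl member's.

As the level changes, the cyanomethyl member's reaction energy shifts by -2.9 kcal/mol, the methyl member's by -3.4 kcal/mol; the difference reads +1.8 kcal/mol at B3LYP-D3(BJ)/def2-SVP and +1.3 kcal/mol at ωB97M-V/def2-TZVP and so changes by 0.5 kcal/mol.

The count for this class covers 490 pairs built from 505 reactions: this change of level shifts a reaction energy by 2.9 kcal/mol and the difference within a pair by 0.4 kcal/mol, median sizes; in eight pairs out of ten the difference changes by at most 0.9 kcal/mol; of 350 pairs with a lower member at B3LYP-D3(BJ)/def2-SVP, that member is still the lower at ωB97M-V/def2-TZVP in 297, the other one in 3, and the call is too close in 50; that count includes this pair.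

On a further pair from this class, the difference at B3LYP-D3(BJ)/def2-SVP serves as the estimate at ωB97M-V/def2-TZVP, to within 0.9 kcal/mol eight times out of ten; the ranking is kept in 297 of 350 ranked pairs; for a single reaction energy the median shift is 2.9 kcal/mol, two times the difference's 0.4 kcal/mol or more; agreement between the two settings is counted; the accuracy of either level is a separate matter.

The rule, applied to this pair, misses by 0.5 kcal/mol, within the 0.9 kcal/mol allowed; the ranking is the same both times: the cyanomethyl member lies lower at B3LYP-D3(BJ)/def2-SVP and at ωB97M-V/def2-TZVP.

How often such an estimate holds was counted on some computed cases of the class; for further cases it may hold less often.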